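`[CH2:8]=[N+:4]=[N-:7].c1coc([C:2]#[CH:3])n1>>c1coc([C:2]2=[CH:3][CH2:8][N:4]=[N:7]2)n1`

`[CH2:8]=[N+:4]=[N-:7].CC(=O)c1ccc([C:2]#[CH:3])cc1>>CC(=O)c1ccc([C:2]2=[CH:3][CH2:8][N:4]=[N:7]2)cc1`

The two reactions drawn here belong to one class: read from left to right, each is a 1,3-dipolar cycloaddition of a diazo compound to an alkyne.

Diazomethane is the same partner in the oxazol-2-yl member and the 4-acetylphenyl member, and the reacting unit of the alkyne is the same too: a carbon-carbon triple bond at the end of a chain. In diazomethane, C8 is the methylene carbon, N4 the central nitrogen with the formal plus charge, and N7 the end nitrogen with the formal minus charge. In the alkyne, C3 is the end carbon, which keeps its hydrogen, and C2 is the inner carbon. In each member two new bonds form, C8-C3 and N7-C2. As drawn, neither reaction breaks a bond outright: C8-N4 drops to a single bond and C3-C2 drops to a double bond. The one group that changes sits directly on C2, an atom that gains a bond. In the oxazol-2-yl member, C2 carries an oxazole ring, joined through the ring carbon that lies between its oxygen and its nitrogen. In the 4-acetylphenyl member, C2 carries a benzene ring with an acetyl group at the ring position opposite C2. Each product is a five-membered ring of C2, C3, C8, N4 and N7, drawn with double bonds between C2 and C3 and between N4 and N7, a methylene group at C8, and the changed group still on C2.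

Either member's barrier starts from the separated molecules; the kind of energy and the level stay the same throughout: electronic energy, at B3LYP-D3(BJ)/def2-SVP; a gap is called only where it is larger than 1.0 kcal/mol; each structure is the one optimised in the gas phase, with the solvent model added by a single-point calculation.

In the gas phase the calculation gives 10.7 kcal/mol for the oxazol-2-yl member and 11.5 kcal/mol for the 4-acetylphenyl member; the gap, 0.8 kcal/mol, is too close to call.

In a conductor-like polarizable continuum model of acetonitrile one finds a barrier of 9.8 kcal/mol for the oxazol-2-yl member and of 11.0 kcal/mol for the 4-acetylphenyl member; the oxazol-2-yl member's is the lower by 1.2 kcal/mol.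

With the change of medium the oxazol-2-yl member's barrier moves by -0.9 kcal/mol and the 4-acetylphenyl member's by -0.5 kcal/mol; with its sign, as the 4-acetylphenyl member's barrier less the oxazol-2-yl member's, the gap reads +0.8 kcal/mol and then +1.2 kcal/mol: a move of 0.4 kcal/mol.

With 326 pairs of 312 reactions of this class counted, a barrier's move has a median size of 1.5 kcal/mol, a gap's move one of 0.6 kcal/mol, and eight of ten gaps move by no more than 1.4 kcal/mol; 225 of the pairs have a gap that is called in the gas phase: in the conductor-like model of acetonitrile the order is kept in 203 of these, turned round in 1 and too close to call in 21; this pair is one of those counted.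

When a further pair of the class is taken up, carry the gap over from the gas phase to the conductor-like model of acetonitrile unchanged and allow 1.4 kcal/mol, which covers eight cases of ten; a single barrier is another matter: its median move, 1.5 kcal/mol, is at least twice the gap's, 0.6 kcal/mol; these numbers leave aside how near the continuum model comes to the truth.

Here the gap moves by 0.4 kcal/mol, which is within the allowance of 1.4 kcal/mol; the order of the two is too close to call in the gas phase and called in the conductor-like model of acetonitrile, with the oxazol-2-yl member the lower.

How often such an estimate holds was counted on some computed cases of the class; for further cases it may hold less often.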